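Two bonds have to be made in `FC(F)(F)[C:2]([CH:8]=[C:1]=[O:6])=[O:4].COC[CH:9]=[O:5]>>COC[C@@H:9]1[O:4][C:2](C(F)(F)F)=[CH:8][C:1](=[O:6])[O:5]1`: O4-C9 and C1-O5. No bond breaks outright as drawn. The rest is a reshuffling of the drawn double bonds: C9-O5 drops to a single bond, O4-C2 drops to a single bond, C8-C1 drops to a single bond, and C2-C8 rises to a double bond. The trifluoromethyl group stays on C2 and the methoxymethyl group stays on C9. The drawn product has a six-membered ring.

As drawn, from left to right, this step is a [4+2] cycloaddition of an alpha-oxoketene with a carbonyl compound to a 1,3-dioxin-4-one.

Note to self: every number below belongs to one and the same saddle point. So how high is the barrier of this step? Which kind of energy is being quoted, and from which zero is it counted? How far apart do the answers lie?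

For all of these notes, the level is ωB97M-V/def2-TZVP//B3LYP-D3(BJ)/def2-SVP in the gas phase and the energies are given in electronic energy, unless something else is named; a barrier is counted from the separated molecules. The calculation places the saddle point at a 2.3 kcal/mol barrier in electronic energy above the separated molecules at ωB97M-V/def2-TZVP//B3LYP-D3(BJ)/def2-SVP in the gas phase.

Now up the ladder of energy kinds, one rung at a time. The next rung is a 4.0 kcal/mol barrier in electronic energy with zero-point energy above the separated molecules at ωB97M-V/def2-TZVP//B3LYP-D3(BJ)/def2-SVP in the gas phase. Then comes a 3.4 kcal/mol barrier in enthalpy above the separated molecules at ωB97M-V/def2-TZVP//B3LYP-D3(BJ)/def2-SVP in the gas phase. The rung after that is a 15.8 kcal/mol barrier in free energy (harmonic, 1 atm) above the separated molecules at ωB97M-V/def2-TZVP//B3LYP-D3(BJ)/def2-SVP in the gas phase. As a shift, going from electronic energy to free energy (harmonic, 1 atm) at B3LYP-D3(BJ)/def2-SVP in the gas phase raises the barrier, counted from the separated molecules, by 13.5 kcal/mol. Swapping the treatment of the low modes gives a 17.3 kcal/mol barrier in free energy (low modes after Grimme, 1 atm) above the separated molecules at ωB97M-V/def2-TZVP//B3LYP-D3(BJ)/def2-SVP in the gas phase.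

The last rung is the reference state. The standard state of a free energy for dissolved molecules is a fixed reference concentration of each species, where the gas-phase convention fixes a pressure. The harmonic treatment then gives a 13.9 kcal/mol barrier in free energy (harmonic, 1 M) above the separated molecules at ωB97M-V/def2-TZVP//B3LYP-D3(BJ)/def2-SVP in the gas phase. The Grimme treatment gives a 15.4 kcal/mol barrier in free energy (low modes after Grimme, 1 M) above the separated molecules at ωB97M-V/def2-TZVP//B3LYP-D3(BJ)/def2-SVP in the gas phase.

Next question: where does the count start? Up to here the zero was the two separated molecules. The two molecules also form a complex, and that minimum is a zero of its own. From there the calculation has a 9.2 kcal/mol barrier in electronic energy above the complex of the two partners at ωB97M-V/def2-TZVP//B3LYP-D3(BJ)/def2-SVP in the gas phase. The counterpart on the free-energy side is an 11.1 kcal/mol barrier in free energy (harmonic, 1 atm) above the complex of the two partners at ωB97M-V/def2-TZVP//B3LYP-D3(BJ)/def2-SVP in the gas phase. How far apart do the two zeros lie? Counted from the complex of the two partners the barrier in electronic energy at B3LYP-D3(BJ)/def2-SVP in the gas phase is 9.5 kcal/mol higher than counted from the separated molecules. Keep basis-set superposition in mind: with a double-zeta basis, partners that sit close use each other's basis functions, so the complex and the saddle point both come out a few kcal/mol too low relative to the separated molecules.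

Where does the step lead? The path ends with a reaction energy of -23.7 kcal/mol in electronic energy between the minima at the two ends of the path at ωB97M-V/def2-TZVP//B3LYP-D3(BJ)/def2-SVP in the gas phase. The geometry level has a reaction energy of -23.4 kcal/mol in electronic energy between the minima at the two ends of the path at B3LYP-D3(BJ)/def2-SVP in the gas phase.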